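What can be read off before anything is computed? The ring of `N#CC[C@@H:7]1[CH2:1][CH2:5][C:3]1=O` has four carbon atoms. C3 carries the carbonyl oxygen, C7 next to it carries the cyanomethyl group, and C1 and C5 are plain methylene carbons. Which bonds have to go? C5-C1 and C7-C3 break. C1 and C7 then leave as `C=CCC#N`, and C3 and C5 leave as `C=C=O`.

The step drawn here, read from left to right, is a [2+2] cycloreversion of a cyclobutanone to a ketene and an alkene.

What should such a step cost? The forecaster reasoned that the cost would be that of breaking two carbon-carbon single bonds, with only partial compensation from the developing pi bonds. It thought the cyanomethyl group would change the barrier only slightly because a saturated carbon stands between its nitrile and the forming double bond. The forecaster expected the reaction to be uphill in electronic energy. It reasoned that opening the ring would pay for only part of turning two single bonds into two pi bonds, one of them in a ketene.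

Which energy is meant, and counted from where? What follows is electronic energy at ωB97M-V/def2-TZVP on geometries from B3LYP-D3(BJ)/def2-SVP in the gas phase wherever nothing else is named, with each barrier counted from the reactant at its lowest located minimum. The first number to ask for is the bare one, and the calculation finds a barrier in electronic energy above the reactant at its lowest located minimum at ωB97M-V/def2-TZVP//B3LYP-D3(BJ)/def2-SVP in the gas phase that comes to 57.0 kcal/mol. As for the height of the climb, the blind forecast of 57.0 kcal/mol for the barrier in electronic energy above the reactant at its lowest located minimum at ωB97M-V/def2-TZVP//B3LYP-D3(BJ)/def2-SVP in the gas phase was exactly right, which counts as a hit. And what do the two separate products cost against the reactant? The computed answer is a reaction energy in electronic energy between the separate, relaxed molecules of the two sides at ωB97M-V/def2-TZVP//B3LYP-D3(BJ)/def2-SVP in the gas phase that comes to 26.6 kcal/mol. The blind forecast of 15.0 kcal/mol for the reaction energy in electronic energy between the separate, relaxed molecules of the two sides at ωB97M-V/def2-TZVP//B3LYP-D3(BJ)/def2-SVP in the gas phase was 11.6 kcal/mol too low.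

Is the bare climb the one that a vibrating molecule faces? Zero-point motion comes in with a barrier in electronic energy with zero-point energy above the reactant at its lowest located minimum at ωB97M-V/def2-TZVP//B3LYP-D3(BJ)/def2-SVP in the gas phase that comes to 54.4 kcal/mol. Enthalpy brings a barrier in enthalpy above the reactant at its lowest located minimum at ωB97M-V/def2-TZVP//B3LYP-D3(BJ)/def2-SVP in the gas phase that comes to 54.6 kcal/mol. Next comes a barrier in free energy (harmonic, 1 atm) above the reactant at its lowest located minimum at ωB97M-V/def2-TZVP//B3LYP-D3(BJ)/def2-SVP in the gas phase that comes to 54.4 kcal/mol. The free energy of activation is the gap between saddle point and reactant that enters a rate. The low modes get their own treatment in a barrier in free energy (low modes after Grimme, 1 atm) above the reactant at its lowest located minimum at ωB97M-V/def2-TZVP//B3LYP-D3(BJ)/def2-SVP in the gas phase that comes to 54.3 kcal/mol. What of the standard state? A change of standard state gives a barrier in free energy (harmonic, 1 M) above the reactant at its lowest located minimum at ωB97M-V/def2-TZVP//B3LYP-D3(BJ)/def2-SVP in the gas phase that comes to 54.4 kcal/mol and a barrier in free energy (low modes after Grimme, 1 M) above the reactant at its lowest located minimum at ωB97M-V/def2-TZVP//B3LYP-D3(BJ)/def2-SVP in the gas phase that comes to 54.3 kcal/mol.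

How much hangs on the method itself? Keeping the same geometries, the barrier in electronic energy above the reactant at its lowest located minimum in the gas phase, always with the saddle point and the minima on both sides as optimised at B3LYP-D3(BJ)/def2-SVP, comes to 52.8 kcal/mol at B3LYP-D3(BJ)/def2-SVP, 58.5 kcal/mol at M06-2X/6-31G(d), 57.9 kcal/mol at ωB97X-D/6-311+G(d,p), 61.7 kcal/mol at ωB97X-D/def2-SVP and 57.0 kcal/mol at ωB97M-V/def2-TZVP. Each level can also be set against the level of the geometry. For the first pair, in electronic energy in the gas phase, the change from B3LYP-D3(BJ)/def2-SVP to M06-2X/6-31G(d)//B3LYP-D3(BJ)/def2-SVP raises the barrier, counted from the reactant at its lowest located minimum, by 5.7 kcal/mol. Likewise, in electronic energy in the gas phase, the change from B3LYP-D3(BJ)/def2-SVP to ωB97X-D/6-311+G(d,p)//B3LYP-D3(BJ)/def2-SVP raises the barrier, counted from the reactant at its lowest located minimum, by 5.1 kcal/mol. The remaining pair stands in the same way: in electronic energy in the gas phase, the change from B3LYP-D3(BJ)/def2-SVP to ωB97X-D/def2-SVP//B3LYP-D3(BJ)/def2-SVP raises the barrier, counted from the reactant at its lowest located minimum, by 8.8 kcal/mol.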